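Which bonds change, in what sequence, and how high is the barrier in the step `c1ccc([C:6]([O:5][CH2:1][CH:8]=[CH2:2])=[S:7])nc1>>c1ccc([C:6](=[O:5])[S:7][CH2:2][CH:8]=[CH2:1])nc1`?

C6 carries a pyridine ring, bonded at the ring carbon next to the ring nitrogen. On the left, C6 also carries S7 through a double bond and O5 through a single bond. O5 bears an allyl group: C1 is its methylene carbon next to oxygen, C8 its middle carbon and C2 its terminal methylene end. On the right, S7 bears the allyl group through C2, and the carbon-carbon double bond lies between C8 and C1. S7-C2 forms and O5-C1 breaks. Around them, C6-O5 gains double-bond character, S7-C6 drops to a single bond, C1-C8 rises to a double bond, and C8-C2 drops to a single bond. The step drawn here, read from left to right, is a concerted [3,3] rearrangement of an O-allylic thiono compound to the S-allylic thiolo compound. O5, C1, C8, C2, S7 and C6 form a ring of six atoms at the transition state, and that ring is a boat.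

What would one expect from these structures alone? The forecaster reasoned that large, soft sulfur would form its new bond at long range. It expected O5-C1 to stretch substantially before S7-C2 had shortened much. The forecaster concluded that the change at O5-C1 would run ahead of the change at S7-C2. The forecaster judged that the transition state would be central, with real progress in both bonds. The forecaster pictured a single event over one saddle, with no intermediate. The forecaster thought the boat the less comfortable of the two cyclic shapes and expected the barrier to sit above that of the chair.

Now the path itself. For the numbers that come, energies are given in electronic energy at B3LYP-D3(BJ)/def2-SVP in the gas phase, unless something else is named, and a barrier is counted from the minimum at the reactant end of the path. Throughout, by bond order is meant the Wiberg bond order in the IAO basis.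

For S7-C2 and O5-C1, at 2% of the stretch of the path in which the bonds change the electronic energy at B3LYP-D3(BJ)/def2-SVP in the gas phase is 15.6 kcal/mol above the minimum at the reactant end of the path, with S7-C2 at 2.79 Å (bond order 0.06), O5-C1 at 1.49 Å (0.85).

Where does the transition state lie? The transition state lies at 38% of the stretch of the path in which the bonds change. The blind forecast that the transition state would be central holds: judged by how far the bond changes have come at the transition state, 44% on average (under 40% early, over 60% late), the transition state is central; the per cent of the stretch says where it lies on the way, which is another measure.

How do the two bonds stand at that saddle point? At the transition state, S7-C2 is less advanced than O5-C1.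

Do S7-C2 and O5-C1 change together or one after the other? The blind forecast that O5-C1 would change before S7-C2 along the path has the numbers leaning for it: they put O5-C1 ahead, though not by enough on every measure for a firm call.

How high is the saddle? The calculation gives a 32.1 kcal/mol barrier in electronic energy above the minimum at the reactant end of the path at ωB97M-V/def2-TZVP//B3LYP-D3(BJ)/def2-SVP in the gas phase. The path itself has a 27.5 kcal/mol barrier in electronic energy above the minimum at the reactant end of the path at B3LYP-D3(BJ)/def2-SVP in the gas phase. The blind forecast of 31.0 kcal/mol for the barrier in electronic energy above the minimum at the reactant end of the path at B3LYP-D3(BJ)/def2-SVP in the gas phase was 3.5 kcal/mol too high.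

How many stages does the path have? The blind forecast that the path would run in one stage holds: the path has a single stage.

Back to S7-C2 and O5-C1: at 52% of the stretch of the path in which the bonds change the electronic energy at B3LYP-D3(BJ)/def2-SVP in the gas phase is 25.6 kcal/mol above the minimum at the reactant end of the path, with S7-C2 at 2.43 Å (bond order 0.51), O5-C1 at 2.07 Å (0.23).

Then, the point at 52% of that stretch is not the path's end: its energy stands 35.0 kcal/mol above the minimum at the product end of the path. The step has a -9.4 kcal/mol reaction energy in electronic energy between the minima at the two ends of the path at B3LYP-D3(BJ)/def2-SVP in the gas phase.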